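`C[C:8]([O:2][C@H:6](c1ccccc1)[CH:1]=[CH2:4])=[CH2:9]`

Let us start with the ring of atoms in which the bonds change: O2, C6, C1, C4, C9 and C8. We draw the reactant `C[C:8]([O:2][C@H:6](c1ccccc1)[CH:1]=[CH2:4])=[CH2:9]` and walk round it. O2 is bonded to C8 on one side and to C6 on the other. C8 carries a methyl group and a double bond to the methylene end C9. C6 carries the phenyl group and the vinyl group, C1 doubly bonded to C4. The two methylene ends, C9 and C4, are unbonded in the reactant.

Now the product, `C[C:8](=[O:2])[CH2:9][CH2:4]/[CH:1]=[CH:6]\c1ccccc1`. C9-C4 forms and O2-C6 breaks. C8-O2 rises to a double bond, and C6-C1 rises to a double bond as well. C9-C8 drops to a single bond, and so does C1-C4. At the saddle point the six reacting atoms form a ring, and the optimised structure has it as a chair.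

We have one set of geometries here, the saddle point and the minima on both sides, all optimised at B3LYP-D3(BJ)/def2-SVP. The other levels are single points on those geometries. So we write our questions on the board. How high is the climb at the level of the geometries? What does the same step cost at each of the other levels? By how much does each differ from the first?

We need a convention for the energies: what follows is electronic energy at B3LYP-D3(BJ)/def2-SVP in the gas phase wherever nothing else is named, with each barrier counted from the reactant at its lowest located minimum.

We take the levels by name, one basis set after another and then the other functional. In the calculation, on the geometries optimised at B3LYP-D3(BJ)/def2-SVP, the saddle point's and those of the minima on both sides, the barrier in electronic energy above the reactant at its lowest located minimum in the gas phase comes to 25.4 kcal/mol at B3LYP-D3(BJ)/def2-SVP, 24.4 kcal/mol at B3LYP-D3(BJ)/def2-TZVP and 28.6 kcal/mol at PBE0-D3(BJ)/def2-SVP.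

Next we turn to what the rearrangement gives back between the two sides. At the level of the geometries we have a reaction energy in electronic energy between the separate, relaxed molecules of the two sides at B3LYP-D3(BJ)/def2-SVP in the gas phase that comes to -21.8 kcal/mol. The second level on our board yields a reaction energy in electronic energy between the separate, relaxed molecules of the two sides at B3LYP-D3(BJ)/def2-TZVP//B3LYP-D3(BJ)/def2-SVP in the gas phase that comes to -21.0 kcal/mol. The third entry is a reaction energy in electronic energy between the separate, relaxed molecules of the two sides at PBE0-D3(BJ)/def2-SVP//B3LYP-D3(BJ)/def2-SVP in the gas phase that comes to -23.1 kcal/mol.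

Now the shifts of the barrier, in the same order of levels. In electronic energy in the gas phase, the change from B3LYP-D3(BJ)/def2-SVP to B3LYP-D3(BJ)/def2-TZVP//B3LYP-D3(BJ)/def2-SVP moves the barrier, counted from the reactant at its lowest located minimum, by 1.0 kcal/mol, which counts as about the same. In electronic energy in the gas phase, the change from B3LYP-D3(BJ)/def2-SVP to PBE0-D3(BJ)/def2-SVP//B3LYP-D3(BJ)/def2-SVP raises the barrier, counted from the reactant at its lowest located minimum, by 3.3 kcal/mol.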